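What sits on the reacting atoms? The azide `COC(=O)[N:8]=[N+:3]=[N-:6]` carries a methoxycarbonyl group on N8, at one end of its nitrogen chain, while N6 at the other end bears no substituent. The alkyne `FC(F)[C:7]#[CH:9]` carries a difluoromethyl group on C7 and a hydrogen on C9. The product as drawn is `COC(=O)[n:8]1[n:3][n:6][c:7](C(F)F)[cH:9]1`.

As drawn, from left to right, this step is a 1,3-dipolar cycloaddition of an azide to an alkyne.

Which bonds are new? N8-C9 forms between the substituted azide end and the alkyne carbon with the hydrogen, and N6-C7 forms between the unsubstituted azide end and the carbon with the difluoromethyl group.

What do these bonds make? The product holds a five-membered triazole ring, with three nitrogens in a row and two carbons.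

What becomes of the multiple bonds already present? C9-C7, triple in the alkyne, stands as a ring bond in the product, and N8-N3 and N3-N6, double in the azide, stand as ring bonds too.

Where do the formal charges go? N3 is drawn with a plus charge and N6 with a minus charge, and the product is drawn with neither.

Barriers are heights above the separated molecules; the barriers told here are electronic energies, all at B3LYP-D3(BJ)/def2-SVP; the geometries are those optimised in the gas phase, and a solvent model enters by single-point energies on them.

This step's barrier stands at 14.7 kcal/mol in a conductor-like polarizable continuum model of acetonitrile and at 13.4 kcal/mol in the SMD (solvation model based on density) continuum model of acetonitrile; that makes a shift of -1.3 kcal/mol.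

Across the 465 steps counted in this class, the median shift of the barrier is -1.1 kcal/mol; eight of ten lie between -1.3 kcal/mol and -0.8 kcal/mol; this step is one of the counted; it lies at the lower edge of that span.

As for a further step of this class, its barrier in the conductor-like model of acetonitrile less 1.1 kcal/mol stands for the one in the SMD model of acetonitrile; the margin that goes with the estimate is 0.3 kcal/mol, the farthest that the span runs from its median; that margin is on the change of model alone.

On the present step 14.7 kcal/mol less 1.1 kcal/mol comes out at 13.6 kcal/mol, and the calculation in the SMD model of acetonitrile has 13.4 kcal/mol; the two lie 0.2 kcal/mol apart, inside the margin; had nothing been taken off, 1.3 kcal/mol would lie between the two.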